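`C[c:11]1[n:1][n:5][cH:6][n:9][n:8]1.COC[C:3](C)=[CH2:2]`

In the azine, C11 bears a methyl group and C6 bears a hydrogen; on the alkene, C3 bears a methyl group and a methoxymethyl group, and C2 is a methylene end: `C[c:11]1[n:1][n:5][cH:6][n:9][n:8]1.COC[C:3](C)=[CH2:2]>>COC[C@@:3]1(C)[C@:11]2(C)[N:1]=[N:5][C@@H:6]([N:9]=[N:8]2)[CH2:2]1`. The step drawn here, read from left to right, is a Diels-Alder reaction of an azine with an alkene. The azine `C[c:11]1[n:1][n:5][cH:6][n:9][n:8]1` is a six-membered ring of four nitrogen atoms and two carbon atoms, with the carbons opposite each other and the nitrogens in two adjacent pairs. N1 and N8 flank C11, and N5 and N9 flank C6; N1 is bonded to N5, and N8 to N9. The alkene `[CH2:2]=[C:3](C)COC` has a terminal double bond, C3-C2. C2 carries two hydrogens, and C3 carries none. The methoxymethyl group is attached to C3 through its methylene carbon, so its oxygen stands one carbon away from C3, with a methyl group as its other neighbour.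

Two bonds form in this step: C11-C3 and C6-C2. The methyl-bearing ring carbon thus joins the alkene carbon that holds the two substituents, and the hydrogen-bearing ring carbon joins the methylene end. As drawn, none of the bonds breaks. C3-C2 drops to a single bond. C11-N1, C11-N8, N5-C6 and N9-C6 each drop to a single bond as well, and N1-N5 and N8-N9 each rise to a double bond. All six bonds of the azine ring therefore change their order in the same step.

The product `COC[C@:3]1(C)[CH2:2][C@H:6]2[N:5]=[N:1][C@:11]1(C)[N:8]=[N:9]2` is bicyclic, with C11 and C6 as its bridgeheads. Three bridges of two atoms each link these carbons: N1-N5, N8-N9 and C3-C2. C11 now carries its methyl group, N1, N8 and C3, and C6 carries its hydrogen, N5, N9 and C2. C3 holds its methyl group and its methoxymethyl group beside C11 and C2, and C2 is a methylene link between C3 and C6. The two methyl-bearing carbons C11 and C3 thus stand side by side in the product, each with four groups other than hydrogen. How far a bond has come means the share that it has made of its change in Wiberg bond order between the path's two ends; energies are electronic, at B3LYP-D3(BJ)/def2-SVP, in the gas phase, counted from the complex of the two partners. This step's barrier is 17.5 kcal/mol and its reaction energy -11.5 kcal/mol. At the saddle point C11-C3 measures 2.33 Å (bond order 0.29) and C6-C2 measures 2.02 Å (bond order 0.44). On the mean the two forming bonds have come 39% of their way at the saddle point; the 210 steps of its class computed alike show a median of 42%, eight of ten between 39% and 44%: this step lies at the lower edge of that span, within a point of its end. These steps split at their median reaction energy, -7.0 kcal/mol: the more downhill half has its saddle points at a median of 41%, the other half at 43%: in this class the bonds have come less far at the saddle points of the more downhill steps; this step is of the more downhill half. Beside two other classes computed alike, from the most downhill on, each with its median reaction energy and the median of how far the bonds have come at its saddle points: a 1,3-dipolar cycloaddition of an azimine to an alkyne, 158 steps: -51.5 kcal/mol, 30%; a six-electron ring closure of a dienylketene to a cyclohexa-2,4-dienone, 94 steps: -28.2 kcal/mol, 28%; this step's class, 210 steps: -7.0 kcal/mol, 42%. Within 3 points of the median of this step's class: there lie eight of ten or more of its steps, and so much a next step of the class has to allow for; less far the more downhill that next step is. At the more reliable ωB97M-V/def2-TZVP the median reaction energy for this step's class would be about -13 kcal/mol in place of -7.0 kcal/mol.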